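`O=C(C1CC[C:1](=[O+:2][O-:9])CC1)C(F)(F)F`

Which bonds have to be made and broken among C1, O2 and O9 in `O=C(C1CC[C:1](=[O+:2][O-:9])CC1)C(F)(F)F>>O=C(C1CC[C:1]2(CC1)[O:2][O:9]2)C(F)(F)F`?

The step drawn here, read from left to right, is a closure of a carbonyl oxide to a dioxirane.

What is new on the product side? C1-O9 forms, and it is the one new bond. It closes a ring through C1, O2 and O9.

What is gone from the reactant side? C1-O2 drops to a single bond. No bond between the labelled atoms breaks outright: the double bond of the reactant is what gives way.

What are the two molecules? The reactant is built on a six-membered carbon ring. One ring carbon bears the carbonyl oxide unit, and the ring carbon three bonds away from it bears a ketone carbonyl with a trifluoromethyl group on its other side. The product is a spiro compound: a three-membered ring of one carbon and two oxygens shares its carbon with the six-membered ring.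

What sits at the reacting atoms? C1 bears no hydrogen on either side. O9 is the open end of the unit in the reactant.

Where do the formal charges stand? In the reactant, O2 is drawn positive and O9 negative, and the molecule is neutral overall. In the product, neither oxygen carries a formal charge.

Geometries, harmonic frequencies and energies are all computed at B3LYP-D3(BJ)/def2-SVP in the gas phase; both reaction energies are taken between the reactant and the product, each at its lowest located minimum, the reactant side's energy being taken off the product side's; in this class one molecule becomes another; free energies are for ideal gases at 298.15 K, each species at 1 atm; the entropy term of a correction is minus that temperature times the change of entropy, so a loss of entropy gives it a plus sign.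

For this step the calculation gives a reaction energy of -22.2 kcal/mol in electronic energy and of -20.2 kcal/mol in free energy: its correction is +2.0 kcal/mol.

By itself the entropy term is +1.5 kcal/mol: no molecule is gained or lost, so almost none of the free motion becomes vibration, or vibration free motion; the rest of the correction, +0.5 kcal/mol, is zero-point energy and thermal enthalpy.

Across all classes, over 17,607 computed steps in which one molecule becomes another (none larger than 26 non-hydrogen atoms), the corrections centre on a median of +0.1 kcal/mol, with four in five between -1.6 kcal/mol and +3.1 kcal/mol; for any such step of a class not counted here the rule by the count of molecules lets the electronic reaction energy stand as the estimate; margin 3.0 kcal/mol.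

In this one class 32 steps are counted: median correction +1.1 kcal/mol, four fifths of them between +0.3 kcal/mol and +1.6 kcal/mol; the step told here stands over that range.

The class's rule gives a further step's reaction energy in free energy as its electronic reaction energy plus 1.1 kcal/mol, and its margin is 0.8 kcal/mol (how far that range reaches from its median: at least four in five of the counted steps stay within that margin); the two margins come from how far the corrections scatter; the error of the level itself is in neither; the class's margin, 0.8 kcal/mol, is more than half of its median correction's 1.1 kcal/mol: the class's rule tells the sign of the correction rather than its size.

On this step the rule by the count of molecules adds nothing: -22.2 kcal/mol against -20.2 kcal/mol computed, 2.0 kcal/mol apart, inside the count's margin of 3.0 kcal/mol.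

With the class known, -22.2 kcal/mol plus 1.1 kcal/mol comes to -21.1 kcal/mol, which leaves 0.9 kcal/mol to the computed -20.2 kcal/mol, outside the class's margin of 0.8 kcal/mol; on this step the class's rule is the closer of the two.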